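Exam question: follow the step `C[Se@:7](=[O:1])[C@:9](C)(Cc1cccnc1)[CH3:6]>>C[Se:7][OH:1].C[C:9](Cc1cccnc1)=[CH2:6]` along its path from the reactant end towards the product end, and state where the transition state lies, how the bonds change relative to each other and how high the barrier is.

H6-O1 has to form, and H6-C6 and C9-Se7 have to break. In the reactant `C[Se@](=O)C(C)(C)Cc1cccnc1`, Se7 carries a methyl group, the oxygen O1 through a double bond, and the carbon C9. Besides Se7, C9 bears a methyl group, a methylene bridge to a pyridine ring, and C6, a second methyl carbon with H6 as one of its three hydrogens. The pyridine ring carries none of the changing bonds. H6 thus moves from the carbon C6 to the oxygen O1. Se7 ends up in `C[Se:7][OH:1]`, where it is singly bonded to O1 and O1 bears the former H6. The carbon part ends up as `[CH2:6]=[C:9](C)Cc1cccnc1`, in which C6-C9 rises to a double bond.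

The step drawn here, read from left to right, is a selenoxide syn elimination.

For the path, here the level is B3LYP-D3(BJ)/def2-SVP in the gas phase, energies are told in electronic energy and a barrier is measured from the minimum at the reactant end of the path, save where something else is named. Bond orders are Wiberg bond orders in the IAO basis.

The atoms to look at are H6, with its two partners O1 and C6, and the pair C9 and Se7. 2% into the stretch of the path in which the bonds change, the electronic energy at B3LYP-D3(BJ)/def2-SVP in the gas phase stands at 4.5 kcal/mol above the minimum at the reactant end of the path; H6-O1 is 2.02 Å long (bond order 0.05), H6-C6 is 1.11 Å long (0.90), C9-Se7 is 2.20 Å long (0.72).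

Do H6-C6 and H6-O1 change together or one after the other? Along the path H6-C6 and H6-O1 change together, and at the transition state, H6-C6 and H6-O1 are about equally far along. How far along the stretch has each of the bonds H6-O1, H6-C6 and C9-Se7 made half of its change? H6-O1 has made half of its change by 57% of the stretch of the path in which the bonds change, H6-C6 has made half of its change by 57% of that stretch and C9-Se7 has made half of its change by 56% of that stretch.

Where does the transition state lie? The three forming and breaking bonds have made 45% of their change in bond order at the transition state, on average: by that measure (under 40% early, over 60% late) it is central; where it lies on the way, in per cent of the stretch, is another measure. 55% of the stretch of the path in which the bonds change lies before the transition state.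

Look again at H6 with O1 and C6, and at C9-Se7, the bond between the selenium part and the carbon part. 55% into the stretch of the path in which the bonds change, the electronic energy at B3LYP-D3(BJ)/def2-SVP in the gas phase stands at 16.1 kcal/mol above the minimum at the reactant end of the path; H6-O1 is 1.34 Å long (bond order 0.36), H6-C6 is 1.28 Å long (0.54), C9-Se7 is 2.57 Å long (0.40). The point at 55% of that stretch is not the path's end: its energy stands 25.8 kcal/mol above the minimum at the product end of the path. The step as a whole comes out with a reaction energy of -9.7 kcal/mol at B3LYP-D3(BJ)/def2-SVP in the gas phase, in electronic energy, between the minima at the two ends of the path.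

How high is the barrier? The calculation gives a barrier of 16.1 kcal/mol at B3LYP-D3(BJ)/def2-SVP in the gas phase, in electronic energy, above the minimum at the reactant end of the path. Beside it stands a barrier of 24.2 kcal/mol at ωB97M-V/def2-TZVP//B3LYP-D3(BJ)/def2-SVP in the gas phase, in electronic energy, above the minimum at the reactant end of the path.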